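I start at the fork. Four paths leave from the same two molecules, the diene `N#C[C:1]1=[CH:5]C[CH:9]=[CH:3]1` and the thioaldehyde `c1coc([CH:2]=[S:4])n1`. The diene has its ends at C5 and C9, with the cyano group on C1. The partner offers C2 and S4, and an oxazole ring is attached to C2. Two orientations are possible, and each comes in an endo and an exo form.

I draw the first orientation: `N#C[C:1]1=[CH:5]C[CH:9]=[CH:3]1.c1coc([CH:2]=[S:4])n1>>N#C[C:1]1=[CH:3][C@@H:9]2C[C@H:5]1[S:4][C@@H:2]2c1ncco1`. C9-C2 forms. C5-S4 forms. C3-C1 rises to a double bond. C9-C3, C1-C5 and C2-S4 each drop to a single bond. The endo sulfur near inner substituent path and the exo sulfur near inner substituent path both make this pair of new bonds.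

Now the second orientation: `N#C[C:1]1=[CH:5]C[CH:9]=[CH:3]1.c1coc([CH:2]=[S:4])n1>>N#C[C:1]1=[CH:3][C@@H:9]2C[C@H:5]1[C@@H:2](c1ncco1)[S:4]2`. Here C5-C2 forms and C9-S4 forms. The exo sulfur opposite inner substituent path and the endo sulfur opposite inner substituent path both go this way. On all four paths, the reacting atoms form a ring of six atoms at the transition state.

I have three open questions. How high is each barrier? Do orientation and the endo or exo form separate the paths? How evenly do the two new bonds grow at each saddle point?

I take the paths one at a time. For bonds and charges, bond orders are Wiberg bond orders in the IAO basis and charges are IAO charges, at B3LYP-D3(BJ)/def2-SVP. Before any height, I fix the setting, unless another is named: electronic energy, ωB97M-V/def2-TZVP//B3LYP-D3(BJ)/def2-SVP, the gas phase, with a barrier measured from the separated molecules.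

I begin with the endo sulfur near inner substituent path. Here, the two forming bonds have made 37% of their change in bond order on average at the transition state of the endo sulfur near inner substituent path. This path has a barrier of 3.5 kcal/mol in electronic energy above the separated molecules at ωB97M-V/def2-TZVP//B3LYP-D3(BJ)/def2-SVP in the gas phase on the endo sulfur near inner substituent path.

Next I go to the exo sulfur opposite inner substituent path. Here, the two forming bonds have made 36% of their change in bond order on average at the transition state of the exo sulfur opposite inner substituent path. This path has a barrier of 4.2 kcal/mol in electronic energy above the separated molecules at ωB97M-V/def2-TZVP//B3LYP-D3(BJ)/def2-SVP in the gas phase on the exo sulfur opposite inner substituent path.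

Then comes the endo sulfur opposite inner substituent path. Here, the two forming bonds have made 37% of their change in bond order on average at the transition state of the endo sulfur opposite inner substituent path. This path has a barrier of 2.9 kcal/mol in electronic energy above the separated molecules at ωB97M-V/def2-TZVP//B3LYP-D3(BJ)/def2-SVP in the gas phase on the endo sulfur opposite inner substituent path.

I finish the round with the exo sulfur near inner substituent path. Here, the two forming bonds have made 36% of their change in bond order on average at the transition state of the exo sulfur near inner substituent path. This path has a barrier of 4.5 kcal/mol in electronic energy above the separated molecules at ωB97M-V/def2-TZVP//B3LYP-D3(BJ)/def2-SVP in the gas phase on the exo sulfur near inner substituent path.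

Now I put the two endo paths next to each other. In the calculation, the barrier in electronic energy above the separated molecules at ωB97M-V/def2-TZVP//B3LYP-D3(BJ)/def2-SVP in the gas phase of the endo sulfur near inner substituent path and that of the endo sulfur opposite inner substituent path lie 0.6 kcal/mol apart, which counts as about the same. The endo sulfur opposite inner substituent path and the endo sulfur near inner substituent path lie too close to name a winner.

I bring in the exo paths. Going from the exo sulfur opposite inner substituent path to the endo sulfur opposite inner substituent path lowers the barrier in electronic energy above the separated molecules at ωB97M-V/def2-TZVP//B3LYP-D3(BJ)/def2-SVP in the gas phase by 1.3 kcal/mol, from 4.2 kcal/mol to 2.9 kcal/mol. Going from the endo sulfur opposite inner substituent path to the exo sulfur near inner substituent path raises the barrier in electronic energy above the separated molecules at ωB97M-V/def2-TZVP//B3LYP-D3(BJ)/def2-SVP in the gas phase by 1.6 kcal/mol, from 2.9 kcal/mol to 4.5 kcal/mol. The series as a whole spans a range of 1.6 kcal/mol between the lowest and the highest value of the barrier in electronic energy above the separated molecules at ωB97M-V/def2-TZVP//B3LYP-D3(BJ)/def2-SVP in the gas phase in the series.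

What sets the saddle points apart? I look at the balance of the two new bonds. In rising order of the synchronicity at the transition state: the exo sulfur near inner substituent path, 0.74, and the endo sulfur near inner substituent path, 0.75, about the same; the exo sulfur opposite inner substituent path, 0.93, and the endo sulfur opposite inner substituent path, 0.94, about the same.

Which bond has come further on each path? I take the near pair. At the transition state of the endo sulfur near inner substituent path, C9-C2 is less advanced than C5-S4. Likewise, at the transition state of the exo sulfur near inner substituent path, C9-C2 is less advanced than C5-S4.

I take the opposite pair. C9-S4 and C5-C2 are about equally far along at the transition state of the exo sulfur opposite inner substituent path. Also, at the transition state of the endo sulfur opposite inner substituent path, C9-S4 and C5-C2 are about equally far along.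

Where on the path do these saddle points stand? The transition state is early in all four paths.

I check the charge on sulfur. The near pair has 0.02 e on S4 at the transition state of the endo sulfur near inner substituent path and 0.04 e on S4 at the transition state of the exo sulfur near inner substituent path. The opposite pair has 0.00 e on S4 at the transition state of the exo sulfur opposite inner substituent path and -0.02 e on S4 at the transition state of the endo sulfur opposite inner substituent path.

Now I turn to the four products. In rising order of the reaction energy in electronic energy between the separate, relaxed molecules of the two sides at ωB97M-V/def2-TZVP//B3LYP-D3(BJ)/def2-SVP in the gas phase: the exo sulfur opposite inner substituent path, -33.6 kcal/mol, and the exo sulfur near inner substituent path, -32.8 kcal/mol, and the endo sulfur opposite inner substituent path, -32.7 kcal/mol, and the endo sulfur near inner substituent path, -32.6 kcal/mol, about the same.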